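What sits on the reacting atoms as drawn in `O=c1o[cH:8][cH:2][cH:6][cH:5]1.COC(=O)[C:1](OC(C)=O)=[CH2:3]>>COC(=O)[C@@:1]1(OC(C)=O)[C@@H:8]2OC(=O)[C@@H:5]([CH:6]=[CH:2]2)[CH2:3]1`? The first molecule is a six-membered ring of five carbons and one oxygen, and one of those carbons is a carbonyl carbon. The other four ring carbons are labelled and each bears one hydrogen. They run in the order C8, C2, C6, C5. C8 is bonded to the ring oxygen, and C5 is bonded to the carbonyl carbon. The second molecule has two labelled carbons joined by a double bond. C3 is a methylene end. C1 bears a methyl ester group and an acetoxy group, so both groups stand on one carbon of that double bond.

Which atoms become joined? On the right-hand side of the drawing, C3 is bonded to C5 and C1 is bonded to C8. Two bonds form in the same step, C5-C3 and C8-C1. The ring carbon that bears the ring oxygen meets the carbon with the two groups, and the ring carbon next to the carbonyl carbon meets the methylene end.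

What skeleton does that give? The ring stays whole, and C5 and C8 become the two bridgeheads of a bicyclic product. Three bridges of two atoms each link them: the ring oxygen with the carbonyl carbon, C2 with C6, and C1 with C3. The one carbon-carbon double bond of the product lies in the bridge of C2 and C6. C1 keeps its ester and acetoxy groups and now carries four single bonds. C1, C5 and C8 are drawn as stereocentres.

How high is the barrier to this step, and how far does it differ from one setting to the next?

Energies are electronic, at B3LYP-D3(BJ)/def2-SVP; the barrier is counted from the complex of the two partners; each number in a solvent rests on single points at the gas-phase geometries and is set against the gas phase; 0.5 kcal/mol or less counts as about the same. For this step the calculation finds a barrier of 21.7 kcal/mol in the gas phase.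

The conductor-like model raises the barrier by 0.2 kcal/mol in acetonitrile and leaves it unchanged to the tenth of a kcal/mol in toluene: both count as about the same as in the gas phase. SMD leaves the barrier unchanged to the tenth of a kcal/mol in acetonitrile and lowers it by 0.1 kcal/mol in toluene: both count as about the same as in the gas phase. For each solvent the two continuum models, the conductor-like one and SMD, give barriers within 0.5 kcal/mol of each other.

Charges are IAO charges. The labelled atoms are C8, C2, C6 and C5 of the ring and C1 and C3 of the second molecule; at them C5-C3 and C8-C1 form, C6-C2 rises to a double bond, and C5-C6, C2-C8 and C3-C1 each drop to a single bond. The labelled atoms bear about as much charge, whatever its sign, at the transition state as at the reactant end of the path. In every 100 steps computed alike whose labelled atoms bear about as much charge, signs aside, at the transition state, acetonitrile in the conductor-like model lowers the barrier in 47, raises it in 18 and leaves it about the same in 35: this step belongs to the 35 with about the same barrier; in SMD acetonitrile leaves this step's barrier about the same.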